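The 4-chlorophenyl member: `C=C/[CH:6]=[CH:2]\[CH:1]=[CH:8]/[CH2:4]c1ccc(Cl)cc1>>C=C[CH2:6]/[CH:2]=[CH:1]\[CH:8]=[CH:4]\c1ccc(Cl)cc1`. The cyclobutyl member: `C=C/[CH:6]=[CH:2]\[CH:1]=[CH:8]/[CH2:4]C1CCC1>>C=C[CH2:6]/[CH:2]=[CH:1]\[CH:8]=[CH:4]\C1CCC1`. Each of the two reactions drawn here, read from left to right, is a [1,5]-sigmatropic hydrogen shift.

What stays the same in both reactions is the carbon chain and the atoms that take part in the shift. Each reactant is a conjugated triene with seven chain carbons: a vinyl group stands on C6, C6 is double-bonded to C2, C2 is joined by a single bond to C1, C1 is double-bonded to C8, and C8 carries the methylene carbon C4, which bears H4. In both reactions the H4-C6 bond forms and the H4-C4 bond breaks. Along the chain, C8-C1 drops to a single bond, C2-C6 drops to a single bond, C1-C2 rises to a double bond and C4-C8 rises to a double bond. The vinyl group keeps its double bond as drawn. The one group that is changed stands on C4, an atom that loses a bond: the 4-chlorophenyl member has there a benzene ring with chlorine para to the chain, the cyclobutyl member a saturated ring joined through one of its carbons. That saturated ring has four carbons. Each product has a methylene C6 between the vinyl group and a conjugated diene made up of C1-C2 and C4-C8, with the changed group on the diene end C4.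

The zero of both barriers is the reactant at its lowest located minimum; the barriers are given at B3LYP-D3(BJ)/def2-SVP, in the gas phase, all of them; both kinds of energy rest on the geometries computed at B3LYP-D3(BJ)/def2-SVP, and the harmonic frequencies are computed there too; two barriers that lie 1.0 kcal/mol or less apart count as too close to call; a free energy here means 298.15 K and an ideal gas at 1 atm for every molecule. In electronic energy the calculation gives 35.9 kcal/mol for the 4-chlorophenyl member and 39.7 kcal/mol for the cyclobutyl member; the gap is 3.8 kcal/mol, and the lower barrier is the 4-chlorophenyl member's. For the 4-chlorophenyl member the barrier in free energy is 34.5 kcal/mol, for the cyclobutyl member it is 37.6 kcal/mol; between the two lies a gap of 3.1 kcal/mol, the 4-chlorophenyl member being the lower. The 4-chlorophenyl member's barrier moves by -1.4 kcal/mol from electronic energy to free energy, the cyclobutyl member's by -2.1 kcal/mol; the cyclobutyl member's barrier less the 4-chlorophenyl member's makes a gap of +3.8 kcal/mol before the change and of +3.1 kcal/mol after, a move of 0.7 kcal/mol. Among 243 counted pairs that 139 reactions of the class form, barriers move by 1.7 kcal/mol in the median, gaps by 0.3 kcal/mol, each taken without its sign; in eight of ten pairs the gap moves by 0.7 kcal/mol at most; taken over the 113 pairs whose gap is called in electronic energy: the same order in free energy in 102, the other order in none, too close to call in 11; this pair is one of those counted. If a further pair of this class is in question, take the gap in electronic energy as the estimate of the gap in free energy, usually to within 0.7 kcal/mol; the barriers themselves move at least twice as far: 1.7 kcal/mol in the median against 0.3 kcal/mol; these numbers are on the change of the kind of energy alone, not on how true the harmonic treatment is. The gap of this pair moves by 0.7 kcal/mol, which lies within the 0.7 kcal/mol that covers eight cases of ten; and the order stands: the lower barrier is the 4-chlorophenyl member's in electronic energy and in free energy.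

How often such an estimate holds was counted on some computed cases of the class; for further cases it may hold less often.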